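A: The forecaster saw the structures, the bonds that change, the level and the medium. It saw no number of the calculation.

B: Then put the structures down.

A: The step as drawn is `CS[C:4](=[S:7])[O:2][CH2:3][CH2:5]C(N)=O>>CS[C:4]([SH:7])=[O:2].NC(=O)[CH:5]=[CH2:3]`.

B: And its name?

A: As drawn, from left to right, this step is a Chugaev elimination.

B: Read me the reactant.

A: C4 bears S7 as a thiocarbonyl sulfur, a methylthio group and O2. O2 links C4 to C3, and C3 is a methylene joined to C5. C5 holds H5 and the carboxamide group.

B: Which bonds must change?

A: H5 moves from C5 to S7, so the H5-C5 bond breaks and the H5-S7 bond forms. C3-O2 breaks as well. C5-C3 rises to a double bond, O2-C4 rises to a double bond, and C4-S7 drops to a single bond. The reacting atoms form a ring of six atoms at the transition state.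

B: What would somebody make of the height from that alone?

A: The forecaster reasoned that the carboxamide group on C5 would make H5 more acidic. The forecaster reasoned that the same group would conjugate with the new double bond and lower the barrier. The forecaster thought that the change from thiocarbonyl to the stronger carbonyl would help to drive the carbon-oxygen cleavage.

B: And the bonds at the transition state?

A: The forecaster expected the primary carbon C3 to give no push toward a very loose carbon-oxygen bond. The forecaster pictured that bond as substantially stretched. The carbon-hydrogen bond should be moderately stretched.

B: Early or late?

A: The forecaster reasoned that the carboxamide group would advance the hydrogen transfer. The forecaster concluded that the transition state would be central.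

B: Now the calculation. How high is the step?

A: What follows is electronic energy with zero-point energy at ωB97M-V/def2-TZVP on geometries from B3LYP-D3(BJ)/def2-SVP in the gas phase wherever nothing else is named, with each barrier counted from the reactant at its lowest located minimum. For the overall change the calculation has a reaction energy in electronic energy with zero-point energy between the separate, relaxed molecules of the two sides at ωB97M-V/def2-TZVP//B3LYP-D3(BJ)/def2-SVP in the gas phase that comes to 6.8 kcal/mol. The step itself comes with a barrier in electronic energy with zero-point energy above the reactant at its lowest located minimum at ωB97M-V/def2-TZVP//B3LYP-D3(BJ)/def2-SVP in the gas phase that comes to 37.9 kcal/mol. The blind forecast of 34.0 kcal/mol for the barrier in electronic energy with zero-point energy above the reactant at its lowest located minimum at ωB97M-V/def2-TZVP//B3LYP-D3(BJ)/def2-SVP in the gas phase lies 3.9 kcal/mol under the calculated value.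

B: The carbon-hydrogen bond?

A: The computed path starts with H5-C5 at 1.10 Å at the reactant end of the path and reaches H5-C5 at 1.27 Å at the transition state. The forecast of 1.38 Å for H5-C5 is 0.11 Å longer than the calculated value.

B: The carbon-oxygen bond?

A: Here the optimised geometries show C3-O2 at 1.44 Å at the reactant end of the path and then C3-O2 at 2.08 Å at the transition state. The forecast of 1.95 Å for C3-O2 is 0.13 Å shorter than the calculated value and counts as a hit.

B: And the contact to sulfur?

A: In the calculation that pair has H5-S7 at 1.78 Å and then H5-S7 at 1.37 Å at the product end of the path.

B: What moves in the mode across the saddle?

A: The saddle point has a single imaginary frequency of 572i cm-1. H5-S7 makes up 51% of the stretching of the three forming and breaking bonds in the imaginary mode, H5-C5 makes up 39% of the stretching of the three forming and breaking bonds in the imaginary mode, and C3-O2 makes up 10% of the stretching of the three forming and breaking bonds in the imaginary mode.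

B: What do the electrons do?

A: The charges are IAO charges and the bond orders are of Wiberg's kind, in the IAO basis, at B3LYP-D3(BJ)/def2-SVP. O2 carries a charge of -0.29 e on O2 at the reactant end of the path and then a charge of -0.41 e on O2 at the transition state. At the saddle point, the bond order of H5-C5 at the transition state, 0.55, is larger than that of C3-O2, 0.30, beside a bond order of 0.35 for H5-S7 at the transition state. Around C4 the same structure has a bond order of 1.54 for O2-C4 and a bond order of 1.24 for C4-S7.

B: How far has each bond come?

A: H5-S7 stands at 38% of its change in bond order, H5-C5 stands at 41% of its change in bond order, and C3-O2 stands at 67% of its change in bond order. C3-O2 is further along than H5-C5 at the transition state. On average the three forming and breaking bonds stand at 49% of their change in bond order at the transition state. The structure has a synchronicity of 0.82 at the transition state. Along the path the bonds change in one stage. The blind forecast that the transition state would be central holds: the transition state is central.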